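For the step `CC(=O)/[CH:1]=[N+:7](\C)[CH2-:5].CC(=O)[C:3](C)=[CH2:4]>>CC(=O)[C@H:1]1[N:7](C)[CH2:5][C@:3](C)(C(C)=O)[CH2:4]1`, how high is the barrier, how long are the two forming bonds at the transition state, and where on the path does that transition state stand?

A forecaster had the drawn structures, the bonds that change, the level, the medium and this question, and it had no number of the calculation. The step drawn here, read from left to right, is a 1,3-dipolar cycloaddition of an azomethine ylide to an alkene. Partner A is `[CH2-:5]/[N+:7](C)=[CH:1]/C(C)=O`, which bears C1, C5 and N7, and partner B is `[CH2:4]=[C:3](C)C(C)=O`, which bears C3 and C4. In partner A, C1 carries an acetyl group, N7 carries a methyl group and the positive charge, and C5 is a bare methylene end with the negative charge. In partner B, C3 carries a methyl group and an acetyl group, and C4 is a terminal methylene. Two bonds form, C1-C4 and C5-C3, and C4-C3 and C1-N7 each drop to a single bond. The product holds a five-membered ring with one nitrogen. C3 becomes a quaternary carbon.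

The forecaster reasoned that the acetyl group on C1 would delocalize its charge and make C5 the more nucleophilic terminus. The forecaster judged C3 to be the less electrophilic end of the alkene. The forecaster concluded that pairing C5 with C3 would be a mismatch at a forming quaternary centre. It expected C5-C3 to stay long at the transition state and C1-C4 to be appreciably shorter. The forecaster reasoned that the ketone on the alkene would make the step strongly exothermic. Such a step should have an early transition state. The mismatch and the quaternary centre should raise the barrier above that of the best-matched cases.

For the energies, what follows is electronic energy at ωB97M-V/def2-TZVP on geometries from B3LYP-D3(BJ)/def2-SVP in the gas phase, with each barrier counted from the separated molecules, wherever nothing else is named. The calculation starts from the step as a whole, which has a -57.4 kcal/mol reaction energy at ωB97M-V/def2-TZVP//B3LYP-D3(BJ)/def2-SVP in the gas phase, in electronic energy, between the separate, relaxed molecules of the two sides. The climb from the complex comes to a 4.5 kcal/mol barrier at ωB97M-V/def2-TZVP//B3LYP-D3(BJ)/def2-SVP in the gas phase, in electronic energy, above the complex of the two partners. The saddle point also carries a -0.3 kcal/mol barrier at ωB97M-V/def2-TZVP//B3LYP-D3(BJ)/def2-SVP in the gas phase, in electronic energy, above the separated molecules. The blind forecast of 9.0 kcal/mol for the barrier in electronic energy above the separated molecules at ωB97M-V/def2-TZVP//B3LYP-D3(BJ)/def2-SVP in the gas phase came out 9.3 kcal/mol too high. The minus sign means that the saddle point lies below the separated molecules, which first bind to a complex 4.8 kcal/mol below them.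

What does it cost to reach that geometry? The first partner takes 7.9 kcal/mol of electronic energy to distort partner A into its transition-state shape at B3LYP-D3(BJ)/def2-SVP in the gas phase. The second partner takes 9.0 kcal/mol of electronic energy to distort partner B into its transition-state shape at B3LYP-D3(BJ)/def2-SVP in the gas phase. At the same geometry the calculation has an electronic interaction energy of -20.9 kcal/mol between the two distorted partners at the transition state at B3LYP-D3(BJ)/def2-SVP in the gas phase.

The frontier orbitals come next. The occupied side starts from the HOMO of partner A at -5.2 eV at B3LYP-D3(BJ)/def2-SVP and the HOMO of partner B at -6.8 eV at B3LYP-D3(BJ)/def2-SVP. The empty side has the LUMO of partner A at -1.5 eV at B3LYP-D3(BJ)/def2-SVP and the LUMO of partner B at -1.5 eV at B3LYP-D3(BJ)/def2-SVP. The gap from the HOMO of partner A to the LUMO of partner B at B3LYP-D3(BJ)/def2-SVP, 3.7 eV, is smaller than the gap from the HOMO of partner B to the LUMO of partner A at B3LYP-D3(BJ)/def2-SVP, 5.4 eV.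

Now the forming bonds, one at a time. The path has C1-C4 measuring 1.55 Å at the product end of the path and C1-C4 measuring 2.22 Å at the transition state. The forecast of 2.15 Å for C1-C4 came out 0.07 Å too short, which counts as a hit. For the other new bond, the path has C5-C3 measuring 1.59 Å at the product end of the path and C5-C3 measuring 2.53 Å at the transition state. The forecast of 2.45 Å for C5-C3 came out 0.08 Å too short, which counts as a hit.

How far have the bonds come at the saddle point? Charges are IAO charges and bond orders are Wiberg bond orders in the IAO basis, at B3LYP-D3(BJ)/def2-SVP. Charge is the next thing to read there. Partner A has given up 0.21 e of charge at the transition state, and partner B has taken up 0.21 e of charge at the transition state. The optimised structure shows a C1-C4 bond order of 0.36 at the transition state and a C5-C3 bond order of 0.21. Beside them stand a C4-C3 bond order of 1.48 and a C5-N7 bond order of 1.43. C1-C4 has made 34% of its change in bond order, and C5-C3 has made 21% of its change in bond order. The two forming bonds have made 27% of their change in bond order on average. Now the position of the saddle point on the path. The blind forecast that the transition state would be early holds: the saddle point is early.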